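The bond that has to be broken in `C[C@:5]1(c2cccnc2)[CH:4]=[CH:3][C:6]1=O>>C/[C:5](c1cccnc1)=[CH:4]/[CH:3]=[C:6]=O` is C6-C5. The step drawn here, read from left to right, is an electrocyclic ring opening of a cyclobutenone to a vinylketene.

The reactant `C[C@:5]1(c2cccnc2)[CH:4]=[CH:3][C:6]1=O` is a four-membered ring of C3, C4, C5 and C6. C6 is the ring's carbonyl carbon, bonded to C3 and C5. C3 and C4 each carry one hydrogen and are joined by the ring's double bond. C5 is a quaternary stereocentre, bonded to C4 and C6 and carrying a methyl group and a pyridine ring; that ring is attached through a carbon separated from its nitrogen by one further carbon. C6-C5 breaks, and the ring is lost. C3-C4 drops to a single bond, while C4-C5 and C6-C3 each rise to a double bond. The open-chain product `C/[C:5](=[CH:4]/[CH:3]=[C:6]=O)c1cccnc1` has a new double bond at C5, drawn with the methyl group trans to C3, and C6 now bears C3 and the oxygen as the ketene carbon.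

On geometries from B3LYP-D3(BJ)/def2-SVP throughout: electronic energies in the gas phase, with barriers from the minimum at the reactant end of the path. This step's barrier is 24.7 kcal/mol at B3LYP/def2-SVP and 24.2 kcal/mol at B3LYP-D3(BJ)/def2-SVP: it moves by -0.5 kcal/mol. Of its class 96 steps are computed alike: for them that move has a median of -0.6 kcal/mol, and eight of ten lie between -1.0 kcal/mol and -0.3 kcal/mol: this step lies inside that span. What carries over to a next step computed alike is the barrier at B3LYP/def2-SVP plus the class's median, with an allowance of 0.4 kcal/mol, as an estimate of the barrier at B3LYP-D3(BJ)/def2-SVP: the sum lay that near in eight of ten or more of the steps counted. If nothing is added, this step's barrier at B3LYP/def2-SVP is 0.5 kcal/mol off the one at B3LYP-D3(BJ)/def2-SVP; with the median added the sum reads 24.1 kcal/mol and misses by 0.1 kcal/mol: within the allowance. None of the 96 steps counted is this step.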